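I start at the reactant end of the path and write the step down: `[F:4][C:5][F:3].CCOC(C)(C)[C:2]#[CH:8]>>CCOC(C)(C)[C:2]1=[CH:8][C@:5]1([F:4])[F:3]`. On the left there are two molecules. C5 carries F3 and F4 and nothing else, so it is drawn with two bonds. C2 and C8 are the alkyne carbons, joined by a triple bond. C8 holds a hydrogen and sits at the end of the chain. C2 holds a carbon with two methyl groups and an ethoxy group. No atom has a formal charge on either side.

The step drawn here, read from left to right, is an addition of a singlet carbene to an alkyne (a cyclopropene forms).

Now the right-hand side. I count the neighbours of C5 there: F3, F4, C2 and C8. C2 and C8 each gain one neighbour, C5. These three carbons make a ring of three atoms. Two bonds form, C5-C8 and C5-C2, and no bond is drawn as breaking. C5 is the atom common to both new bonds. C8-C2 is drawn as a double bond on the right. The ethoxy group and the two methyl groups stand on the same carbon on both sides of the arrow. That is my reading of the drawing, and I commit to it.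

I have two things to find: the place of the transition state on the path and the height of its barrier. I need two conventions for that. For energies, energies are given in electronic energy at B3LYP-D3(BJ)/def2-SVP in the gas phase, unless something else is named, and a barrier is counted from the complex of the two partners. For bonds, bond orders are Wiberg bond orders in the IAO basis.

With those in hand I go to C5 and its distances to C8 and C2. At 26% of the stretch of the path in which the bonds change the electronic energy at B3LYP-D3(BJ)/def2-SVP in the gas phase is 7.4 kcal/mol above the complex of the two partners, with C5-C8 at 2.68 Å (bond order 0.17), C5-C2 at 2.23 Å (0.19).

Next I turn to the saddle point. Where does the transition state lie? The transition state lies at 41% of the stretch of the path in which the bonds change. How high is the barrier there? The calculation gives a barrier of 9.2 kcal/mol in electronic energy above the complex of the two partners at B3LYP-D3(BJ)/def2-SVP in the gas phase. Beside it stands a barrier of 14.6 kcal/mol in electronic energy above the complex of the two partners at ωB97M-V/def2-TZVP//B3LYP-D3(BJ)/def2-SVP in the gas phase. How far have the bond changes come at that point? Judged by how far the bond changes have come at the transition state, 37% on average (under 40% early, over 60% late), the transition state is early; the per cent of the stretch says where it lies on the way, which is another measure.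

Along the path the bonds change in one stage.

I go back to the same atoms, C5, C8 and C2. At 97% of the stretch of the path in which the bonds change the electronic energy at B3LYP-D3(BJ)/def2-SVP in the gas phase is 21.2 kcal/mol below the complex of the two partners, with C5-C8 at 1.75 Å (bond order 0.85), C5-C2 at 1.41 Å (1.05).

The point at 97% of that stretch is not the path's end: its energy stands 32.3 kcal/mol above the minimum at the product end of the path. The calculation puts the step at a reaction energy of -53.5 kcal/mol in electronic energy between the minima at the two ends of the path at B3LYP-D3(BJ)/def2-SVP in the gas phase.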